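`C[SiH2:5][CH2:9][C@@H:4](c1ccc(C#N)cc1)[F:6]`

What sits on the reacting atoms? C4 carries F6, one hydrogen and an aryl ring with a cyano group in the para position. C9 is a methylene carbon bonded to both C4 and Si5, and Si5 bears a methyl group and two hydrogens. The reaction as drawn is `C[SiH2:5][CH2:9][C@@H:4](c1ccc(C#N)cc1)[F:6]>>C[SiH2:5][F:6].N#Cc1ccc([CH:4]=[CH2:9])cc1`. The step drawn here, read from left to right, is a four-centre beta-elimination of a 2-substituted ethylsilane. Si5-F6 forms, while Si5-C9 and C4-F6 break, and C9-C4 rises to a double bond.

What should these structures lead one to expect? The forecaster reasoned that silicon binds fluorine far more strongly than carbon does. It expected that surplus and a new pi bond conjugated into the aryl ring to make the step clearly downhill. The loss of the strong carbon-fluorine bond should limit the gain. As for the climb, the silyl group should stabilise positive character developing at C4, and the benzylic position should help as well. The forecaster thought the cyano group would partly counter that help. It expected silicon to accept the incoming fluorine readily. The forecaster judged that the barrier should lie beneath that of a plain all-carbon elimination.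

How high is the barrier, then? What follows is electronic energy at ωB97M-V/def2-TZVP on geometries from B3LYP-D3(BJ)/def2-SVP in the gas phase, with each barrier counted from the reactant at its lowest located minimum, wherever nothing else is named. The calculation gives a 34.1 kcal/mol barrier at ωB97M-V/def2-TZVP//B3LYP-D3(BJ)/def2-SVP in the gas phase, in electronic energy, above the reactant at its lowest located minimum. The blind forecast of 33.0 kcal/mol for the barrier in electronic energy above the reactant at its lowest located minimum at ωB97M-V/def2-TZVP//B3LYP-D3(BJ)/def2-SVP in the gas phase proved 1.1 kcal/mol too low, which counts as a hit.

Is the bare electronic energy the right quantity to quote? Zero-point energy is the vibrational energy that a molecule keeps even in its lowest state. Counting it gives a 32.7 kcal/mol barrier at ωB97M-V/def2-TZVP//B3LYP-D3(BJ)/def2-SVP in the gas phase, in electronic energy with zero-point energy, above the reactant at its lowest located minimum. Enthalpy brings a 32.6 kcal/mol barrier at ωB97M-V/def2-TZVP//B3LYP-D3(BJ)/def2-SVP in the gas phase, in enthalpy, above the reactant at its lowest located minimum. Free energy comes to a 33.0 kcal/mol barrier at ωB97M-V/def2-TZVP//B3LYP-D3(BJ)/def2-SVP in the gas phase, in free energy (harmonic, 1 atm), above the reactant at its lowest located minimum. What does the treatment of the low modes do? That version has a 32.9 kcal/mol barrier at ωB97M-V/def2-TZVP//B3LYP-D3(BJ)/def2-SVP in the gas phase, in free energy (low modes after Grimme, 1 atm), above the reactant at its lowest located minimum.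

How much depends on the method? On this question, one set of structures, the saddle point and the minima on both sides as optimised at B3LYP-D3(BJ)/def2-SVP, gives a barrier in electronic energy above the reactant at its lowest located minimum in the gas phase of 35.4 kcal/mol at B3LYP-D3(BJ)/def2-SVP, 40.3 kcal/mol at M06-2X/6-311+G(d,p), 37.6 kcal/mol at M06-2X/def2-TZVP, 37.9 kcal/mol at PBE0-D3(BJ)/def2-SVP and 34.1 kcal/mol at ωB97M-V/def2-TZVP.

What of a surrounding medium? At B3LYP-D3(BJ)/def2-SVP, in electronic energy, a conductor-like polarizable continuum model of toluene in place of the gas phase lowers the barrier, counted from the reactant at its lowest located minimum, by 1.2 kcal/mol. For a second solvent, at B3LYP-D3(BJ)/def2-SVP, in electronic energy, a conductor-like polarizable continuum model of acetonitrile in place of the gas phase lowers the barrier, counted from the reactant at its lowest located minimum, by 2.1 kcal/mol.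

Where does the step lead? The path has a -21.9 kcal/mol reaction energy at ωB97M-V/def2-TZVP//B3LYP-D3(BJ)/def2-SVP in the gas phase, in electronic energy, between the minima at the two ends of the path. The products have a -16.6 kcal/mol reaction energy at ωB97M-V/def2-TZVP//B3LYP-D3(BJ)/def2-SVP in the gas phase, in electronic energy, between the separate, relaxed molecules of the two sides. The blind forecast of -18.0 kcal/mol for the reaction energy in electronic energy between the separate, relaxed molecules of the two sides at ωB97M-V/def2-TZVP//B3LYP-D3(BJ)/def2-SVP in the gas phase proved 1.4 kcal/mol too low, which counts as a hit.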